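Which bonds change in `COC(=O)[CH:8]=[N+:7]=[N-:3].C/[CH:1]=[CH:9]/C=O>>COC(=O)[C@@H:8]1[N:7]=[N:3][C@H:1](C)[C@H:9]1C=O`, and how high is the barrier of this step?

Two bonds have to be made, C8-C9 and N3-C1, and no bond has to be broken outright. The step drawn here, read from left to right, is a 1,3-dipolar cycloaddition of a diazo compound to an alkene. The diazo compound is methyl diazoacetate. Its chain runs C8, N7, N3: C8 carries one hydrogen and the methyl ester group, N7 carries the formal positive charge and N3 the formal negative charge, and as drawn a double bond joins C8 to N7 and another joins N7 to N3. The alkene is crotonaldehyde, drawn as the trans isomer: C1 carries a methyl group and one hydrogen, C9 carries a formyl group and one hydrogen, and a double bond joins C1 to C9.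

Now pair the ends. C8, at one end of the diazo chain, meets C9, the alkene carbon with the formyl group, and C8-C9 is a new bond. N3, at the other end of the chain, meets C1, the alkene carbon with the methyl group, and N3-C1 is a new bond. C8-N7 drops to a single bond, and C9-C1 drops to a single bond. N7 and N3 are drawn with a double bond between them on both sides of the arrow. The ester group, the formyl group and the methyl group are drawn unchanged on both sides as well. At the saddle point the reacting atoms C8, N7, N3, C1 and C9 form a ring of five atoms.

What is new in the product is a ring of five atoms closed by those two new bonds, with the formal charges gone and a stereocentre at each of C8, C9 and C1.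

Counted from the separated molecules: electronic energies, gas phase, geometries from B3LYP-D3(BJ)/def2-SVP throughout. At B3LYP-D3(BJ)/def2-SVP this step's barrier is 14.3 kcal/mol, at B3LYP-D3(BJ)/def2-TZVP 18.4 kcal/mol: a move by +4.1 kcal/mol. That move has a median of +2.9 kcal/mol in its class (633 steps computed alike) and runs from +2.1 kcal/mol to +4.3 kcal/mol in eight of ten: this step lies inside that span. Add the class's median to a barrier at B3LYP-D3(BJ)/def2-SVP: in eight of ten or more of these steps the sum lay within 1.4 kcal/mol of the barrier at B3LYP-D3(BJ)/def2-TZVP; on a next step of the class allow for as much. Held against this step: the sum, 17.2 kcal/mol, lies 1.2 kcal/mol from the barrier at B3LYP-D3(BJ)/def2-TZVP, 18.4 kcal/mol: inside the allowance.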